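`C[C:6](=O)[C@H:3](N)[CH2:4]O`

Which bonds have to be made and broken, C6-H4, C4-H4 or C3-C6, when you read `C[C:6](=O)[C@H:3](N)[CH2:4]O>>N/[CH:3]=[CH:4]\O.C[CH:6]=O`? The class of this step gathers steps that start from one molecule, drawn from two public data sets and recomputed alike, in each of which, as here, a carbon-hydrogen bond forms, a carbon-carbon bond breaks, a carbon-hydrogen bond breaks and a carbon-carbon single bond becomes a double bond. For the class it counts which bonds change and which of them share an atom, nothing else in the molecule; no member has more than 10 non-hydrogen atoms.

What do you start from? You have one molecule, a chain of four carbons with a ketone at C6. C6 carries a methyl group, the carbonyl oxygen and the bond to C3. C3 is a stereocentre and carries an amino group and one hydrogen. C4 is a methylene end with a hydroxyl group, and H4 is one of its two hydrogens.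

Now the answer to that opening question. C6-H4 forms, while C4-H4 and C3-C6 break. Where does H4 end up? On C6, which has lost C3 as its partner. What does the loss of C3-C6 do to the chain? It cuts the molecule into two. C3-C4 rises to a double bond. What is new in the products? One of them has that double bond, with C3 bearing the amino group and one hydrogen, C4 bearing the hydroxyl group and one hydrogen, and the two groups drawn on the same side. The other is acetaldehyde, in which C6 bears the former H4 in place of C3. And at the saddle point? There the reacting atoms C3, C4, H4 and C6 form a ring of four atoms.

The geometries come from B3LYP-D3(BJ)/def2-SVP; the barriers, electronic energies in the gas phase, count from the minimum at the reactant end of the path. +0.1 kcal/mol: by so much this step's barrier moves from M06-2X/def2-TZVP, 72.1 kcal/mol, to ωB97M-V/def2-TZVP, 72.2 kcal/mol. Over 309 steps of the class, computed alike, that change has a median of +0.2 kcal/mol; its middle eight tenths run from -1.6 kcal/mol to +1.3 kcal/mol: this step lies inside that span. In the median the class hardly moves, by +0.2 kcal/mol: what matters is the allowance; for a next step computed alike expect the barrier at ωB97M-V/def2-TZVP within 1.8 kcal/mol of its barrier at M06-2X/def2-TZVP plus the class's median: it held in eight of ten or more of these steps. This step's own barriers, 72.1 kcal/mol at M06-2X/def2-TZVP and 72.2 kcal/mol at ωB97M-V/def2-TZVP, differ by 0.1 kcal/mol; with the median added the sum reads 72.3 kcal/mol and misses by 0.1 kcal/mol: within the allowance. This step belongs to the 309 steps counted.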